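`CO/[CH:5]=[CH:4]/[CH:1]=[CH2:6].C[N:7]=[O:8]`

The ring where the bonds change has six atoms, going round: C6, C1, C4, C5, O8, N7. Four of them are the carbon chain of the diene `CO/[CH:5]=[CH:4]/[CH:1]=[CH2:6]`, and the other two are the nitrogen and oxygen of the nitroso compound `C[N:7]=[O:8]`.

Reading the diene from one end to the other: C6 is the bare methylene end, with two hydrogens and no substituent. C1 and C4 are the inner carbons, with one hydrogen each. C5 is the opposite end; it carries one hydrogen and a methoxy group, attached through the methoxy oxygen. The other partner is nitrosomethane: N7 carries a methyl group, and O8 is the terminal oxygen, with no substituent.

Two bonds form: C6-N7 closes at the methylene end of the chain, and C5-O8 closes at the methoxy end. Around the ring, C6-C1 drops to a single bond, C4-C5 drops to a single bond, N7-O8 drops to a single bond, and C1-C4 rises to a double bond. No atom leaves; every atom of both molecules is in the product.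

The product `CO[C@H:5]1[CH:4]=[CH:1][CH2:6][N:7](C)[O:8]1` is a six-membered ring with the nitrogen and oxygen bonded to each other. The methoxy group stays on C5, now a ring carbon that also holds O8, so this carbon bears two oxygens. It is the one stereocentre as drawn. The methyl group stays on N7, now a ring nitrogen with C6 and O8 as its ring neighbours. O8 stands between C5 and N7, so the carbon with the methoxy group and the nitrogen with the methyl group are both neighbours of the ring oxygen. C6 is now a ring methylene, and C1 and C4 each keep their one hydrogen.

For this reaction's class there is a card, counted over 34 reactions that we computed ourselves; as drawn, each is a hetero-Diels-Alder reaction of a diene with a heterodienophile, and each has a path that joins its two ends; all of them are computed here along the path that takes the endo approach, form pairings other than those of a cyclopentadiene, a furan, butadiene, a 1-substituted open-chain diene or a 2-substituted open-chain diene with an aliphatic aldehyde, and have 7 to 9 non-hydrogen atoms in all. A barrier counts from the separated molecules; all energies are electronic, at ωB97M-V/def2-TZVP//B3LYP-D3(BJ)/def2-SVP in the gas phase. Eight of ten barriers of the card lie between 11.8 kcal/mol and 19.4 kcal/mol; the median is 13.6 kcal/mol. With each member left out in turn, the median of the others misses its barrier by 2.8 kcal/mol on the mean and comes within two kcal/mol for 59% of them. This reaction's own estimate, made without it, is 13.6 kcal/mol. Computed for this reaction itself, the barrier is 12.3 kcal/mol. Among the card's barriers this one lies inside the span that holds eight of ten. The estimate missed by 1.3 kcal/mol, too high; that is smaller than the card's mean error of 2.8 kcal/mol. At the saddle point, C6-N7: between 1.66 Å and 1.97 Å in eight of ten of the card's reactions, 1.93 Å by the card's estimate, 1.98 Å in the calculation; C5-O8: between 2.06 Å and 2.64 Å in eight of ten of the card's reactions, 2.57 Å by the card's estimate, 2.52 Å in the calculation. By how far its bonds have changed, this is an early transition state.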